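What has to be known before any energy means anything? Start with what the drawing shows. In `[CH2:4]=[C:7](N)O`, C7 carries an amino group and a hydroxyl group, and a double bond joins it to the methylene end C4. In `C[CH:2](C)[CH3:3]`, C2 carries two methyl groups and H2, and its neighbour C3 is a further methyl carbon, one of whose hydrogens is H3. C7-H2 and C4-H3 are the new bonds. H2-C2 and H3-C3 break. C2-C3 rises to a double bond, and C7-C4 drops to a single bond. The two molecules that leave are `C=C(C)C` and `CC(N)O`.

Where does all this happen? At the saddle point the reacting atoms form a ring of six atoms. That saddle point and the minima on both sides were optimised at B3LYP-D3(BJ)/def2-SVP in the gas phase, and every other level here is a single point on those geometries. A sceptic puts two questions to them. How high is the barrier at the level that found the geometries? And what number does each of the other levels return?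

The level is B3LYP-D3(BJ)/def2-SVP in the gas phase and the energies are given in electronic energy, unless something else is named; a barrier is counted from the separated molecules. The calculation gives a 52.3 kcal/mol barrier in electronic energy above the separated molecules at B3LYP-D3(BJ)/def2-SVP in the gas phase. Next comes a level with the same basis set, which returns a 58.5 kcal/mol barrier in electronic energy above the separated molecules at B3LYP/def2-SVP//B3LYP-D3(BJ)/def2-SVP in the gas phase. Two levels with another basis set remain. One of them yields a 60.9 kcal/mol barrier in electronic energy above the separated molecules at M06-2X/def2-TZVP//B3LYP-D3(BJ)/def2-SVP in the gas phase. The other yields a 61.2 kcal/mol barrier in electronic energy above the separated molecules at ωB97M-V/def2-TZVP//B3LYP-D3(BJ)/def2-SVP in the gas phase.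

A barrier alone leaves the two sides of the reaction unchecked, so how do they stand to each other? The optimising level returns a reaction energy of 5.9 kcal/mol in electronic energy between the separate, relaxed molecules of the two sides at B3LYP-D3(BJ)/def2-SVP in the gas phase. Next stands a reaction energy of 5.8 kcal/mol in electronic energy between the separate, relaxed molecules of the two sides at B3LYP/def2-SVP//B3LYP-D3(BJ)/def2-SVP in the gas phase. The remaining two entries are a reaction energy of 4.5 kcal/mol in electronic energy between the separate, relaxed molecules of the two sides at M06-2X/def2-TZVP//B3LYP-D3(BJ)/def2-SVP in the gas phase and a reaction energy of 4.5 kcal/mol in electronic energy between the separate, relaxed molecules of the two sides at ωB97M-V/def2-TZVP//B3LYP-D3(BJ)/def2-SVP in the gas phase.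

One question is left: how far does each barrier lie from the one at the level of the geometries? Take the levels in the same order. For the level with the same basis set, going from B3LYP-D3(BJ)/def2-SVP to B3LYP/def2-SVP//B3LYP-D3(BJ)/def2-SVP, in electronic energy in the gas phase, raises the barrier, counted from the separated molecules, by 6.2 kcal/mol. Then, going from B3LYP-D3(BJ)/def2-SVP to M06-2X/def2-TZVP//B3LYP-D3(BJ)/def2-SVP, in electronic energy in the gas phase, raises the barrier, counted from the separated molecules, by 8.6 kcal/mol. Finally, going from B3LYP-D3(BJ)/def2-SVP to ωB97M-V/def2-TZVP//B3LYP-D3(BJ)/def2-SVP, in electronic energy in the gas phase, raises the barrier, counted from the separated molecules, by 8.9 kcal/mol.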